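`COC[N:6]=[N+:1]=[N-:8].C[C:5]1=[CH:9]C1`

Five atoms make up the ring in which the bonds change: N6, N1 and N8 of the azide, and C5 and C9 of the alkene partner. The reaction as drawn is `COC[N:6]=[N+:1]=[N-:8].C[C:5]1=[CH:9]C1>>COC[N:6]1[N:1]=[N:8][C@:5]2(C)C[C@H:9]12`.

The azide, `COC[N:6]=[N+:1]=[N-:8]`, is methoxymethyl azide. Its three nitrogens form a chain with N1 in the centre and with N6 and N8 at the two ends. N1 carries the formal positive charge and N8 the formal negative charge. N6 bears a methylene group, and this methylene group is bonded to the oxygen of a methoxy group. N8 bears no substituent.

The partner, `C[C:5]1=[CH:9]C1`, is a cyclopropene with one methyl group. Its ring has three carbons. C5 bears the methyl group, C9 bears one hydrogen, and the remaining ring atom is an unlabelled methylene group bonded to both of them.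

Two new bonds arise in the same step: N6-C9 forms, and N8-C5 forms. The azide end that carries the methoxymethyl group thus becomes bonded to the ring carbon that carries the hydrogen, and the bare azide end becomes bonded to the ring carbon that carries the methyl group. N6-N1 drops to a single bond, and C9-C5 drops to a single bond.

The product, `COC[N:6]1[N:1]=[N:8][C@:5]2(C)C[C@H:9]12`, has two fused rings: a five-membered ring with three nitrogens and a three-membered ring of carbons. C5 and C9 belong to both rings, and the unlabelled methylene group stays between them as the third atom of the small ring. N1 and N8 are joined by a double bond and carry no formal charge. The methoxymethyl group stands on the ring nitrogen N6, the methyl group stands on C5, and the hydrogen stays on C9.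

52 reactions that we have computed ourselves make up a card of this reaction's class: each, as drawn, a 1,3-dipolar cycloaddition of an azide to an alkene, each with a path that joins its two ends; all of them pair an azide with a cyclopropene. At ωB97M-V/def2-TZVP//B3LYP-D3(BJ)/def2-SVP in the gas phase, all energies are electronic; a barrier counts from the separated molecules. On the card the middle eight tenths of the barriers run from 13.7 kcal/mol to 15.8 kcal/mol, around a median of 14.8 kcal/mol. As an estimate for a member left out, the median of the others has a mean absolute error of 0.9 kcal/mol; for 90% of the members it lies within two kcal/mol. This reaction's own estimate, made without it, is 14.7 kcal/mol. The barrier from the calculation itself is 15.6 kcal/mol. Among the card's barriers this one lies inside the span that holds eight of ten. At 0.9 kcal/mol too low, the estimate's miss is about as large as the card's mean error of 0.9 kcal/mol. At the saddle point, for N6-C9 eight of ten of the card's reactions have 2.21 Å to 2.31 Å, the card estimates 2.25 Å, and the calculation gives 2.25 Å; for N8-C5 eight of ten of the card's reactions have 2.19 Å to 2.26 Å, the card estimates 2.23 Å, and the calculation gives 2.23 Å. The saddle point is early, judged by how far the bond changes have come.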